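`CC[C:2](=[CH2:5])[CH:7]=[O:6].C1C[CH:8]=[CH:9]O1>>CC[C:2]1=[CH:7][O:6][C@@H:8]2CCO[C@@H:9]2[CH2:5]1`

`Br[C:2](=[CH2:5])[CH:7]=[O:6].C1C[CH:8]=[CH:9]O1>>Br[C:2]1=[CH:7][O:6][C@@H:8]2CCO[C@@H:9]2[CH2:5]1`

Each of the two reactions drawn here, read from left to right, is a hetero-Diels-Alder reaction of a heterodiene with an alkene.

Same in the ethyl member and the bromo member: the alkene is dihydrofuran, `[CH:8]1=[CH:9]OCC1`, a five-membered ring with one oxygen and a double bond C9-C8, where C9 is the carbon bonded to the ring oxygen. Same too: the heterodiene skeleton, an unsaturated aldehyde with the atom chain C5, C2, C7, O6. C5 is a terminal methylene carbon, C5-C2 is a double bond, and C7-O6 is the aldehyde's carbon-oxygen double bond. New bonds, two in each reaction: C5-C9 and O6-C8. No two bonded atoms part as drawn. C5-C2 drops to a single bond, C7-O6 drops to a single bond, C9-C8 drops to a single bond, and C2-C7 rises to a double bond. The one changed group sits on C2: an ethyl group in the ethyl member, a bromine atom in the bromo member. C2 is an inner carbon of the heterodiene. It takes no new bond itself and stands next to C5, which does. Each product has two fused rings: a six-membered ring holding O6 and the C2-C7 double bond shares C9-C8 with the five-membered ring from the dihydrofuran.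

The level and the medium stay the same throughout: B3LYP-D3(BJ)/def2-SVP, in the gas phase; the zero of both barriers is the separated molecules; the geometries come from B3LYP-D3(BJ)/def2-SVP for both kinds of energy, the harmonic frequencies from the same level; at 1.0 kcal/mol or less a gap counts as too close to call; a zero-point-corrected energy holds the electronic energy and the zero-point energy of the harmonic vibrations.

In electronic energy the calculation gives 21.2 kcal/mol for the ethyl member and 17.0 kcal/mol for the bromo member; the gap is 4.2 kcal/mol, and the lower barrier is the bromo member's.

For the ethyl member the barrier in the zero-point-corrected energy is 22.5 kcal/mol, for the bromo member it is 18.5 kcal/mol; the gap is 4.0 kcal/mol, and the lower barrier is the bromo member's.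

The barriers move by +1.3 kcal/mol for the ethyl member and by +1.5 kcal/mol for the bromo member between electronic energy and the zero-point-corrected energy; the bromo member's barrier less the ethyl member's makes a gap of -4.2 kcal/mol before the change and of -4.0 kcal/mol after, a move of 0.2 kcal/mol.

Across 110 counted pairs of 138 reactions in this class, the median size of a barrier's move is 1.7 kcal/mol, that of a gap's move 0.2 kcal/mol; 0.2 kcal/mol or less holds for eight of ten gaps; the order that is called in electronic energy, in 65 pairs, stands in the zero-point-corrected energy in 64, is turned round in none and is too close to call in 1; this pair is one of those counted.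

Where a further pair of the class comes in, the gap in electronic energy stands for the gap in the zero-point-corrected energy, give or take 0.2 kcal/mol in eight cases of ten; a single barrier is another matter: its median move, 1.7 kcal/mol, is at least twice the gap's, 0.2 kcal/mol; how true the harmonic treatment is lies outside these numbers.

This pair's gap moves by 0.2 kcal/mol, within the 0.2 kcal/mol that eight of ten keep; the order of the two holds, with the bromo member the lower in electronic energy as in the zero-point-corrected energy.

How often such an estimate holds was counted on some computed cases of the class; for further cases it may hold less often.

Outside that comparison, on the same geometries, the more reliable ωB97M-V/def2-TZVP gives electronic barriers of 28.9 kcal/mol for the ethyl member and 24.9 kcal/mol for the bromo member.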